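What does this step join, atom by atom, and what stands at each reacting atom? The groups on and next to the reacting atoms can be read from the reaction as drawn, `[CH:8]#[N+:9][CH2-:6].C[N:5](C)/[CH:1]=[CH:7]/C=O>>C[N:5](C)[C@H:1]1[CH:8]=[N:9][CH2:6][C@@H:7]1C=O`. As drawn, from left to right, this step is a 1,3-dipolar cycloaddition of a nitrile ylide to an alkene. One molecule on the left is the nitrile ylide `[CH:8]#[N+:9][CH2-:6]`. Its end carbon C8 bears one hydrogen and a triple bond to N9, which carries the formal positive charge. N9 is also bonded to C6, a methylene end with the formal negative charge. The other molecule on the left is the alkene `C[N:5](C)/[CH:1]=[CH:7]/C=O`. Its carbon C1 bears one hydrogen and the dimethylamino group through N5, and its carbon C7 bears one hydrogen and the aldehyde group. The product is a single neutral molecule, `C[N:5](C)[C@H:1]1[CH:8]=[N:9][CH2:6][C@@H:7]1C=O`, with a five-membered ring holding one nitrogen atom. The new bonds are C8-C1 and C6-C7. C1-C7 drops to a single bond. The triple bond of the ylide stands as a double bond in the product, and N9 carries no formal charge there. C1 and C7 are stereocentres as drawn, with the dimethylamino group and the aldehyde group as substituents on the ring. Each reaction energy is taken between the separate, relaxed molecules of the two sides; only the level of the energy changes: the geometries are those of B3LYP-D3(BJ)/def2-SVP; all energies are electronic energies in the gas phase. The reaction energy of this step is -57.4 kcal/mol at M06-2X/def2-TZVP, -61.7 kcal/mol at ωB97M-V/def2-TZVP: the reaction energy shifts by -4.3 kcal/mol. For this class (262 counted steps), shifts run from -4.3 kcal/mol to -3.4 kcal/mol in eight cases of ten, with a median of -3.8 kcal/mol; among those counted, this step lies at the lower end of that span. For a further step of this class, take 3.8 kcal/mol off the value at M06-2X/def2-TZVP, and the result estimates its reaction energy at ωB97M-V/def2-TZVP, with a margin of 0.5 kcal/mol, as far as that span reaches from the median; the margin tells how well the one level can stand in for the other in this class, not how accurate either is. For this step the rule yields -57.4 kcal/mol less 3.8 kcal/mol, that is -61.2 kcal/mol; the value computed at ωB97M-V/def2-TZVP is -61.7 kcal/mol, 0.5 kcal/mol away, inside the margin.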